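`CC[C:1](=[O:7])/[C:6](Cl)=[C:5](/C)[O:3][C:9](C)=O`

One bond forms and one breaks: O7-C9 forms and O3-C9 breaks, in the reaction `CC[C:1](=[O:7])/[C:6](Cl)=[C:5](/C)[O:3][C:9](C)=O>>CC/[C:1]([O:7][C:9](C)=O)=[C:6](\Cl)[C:5](C)=[O:3]`. Both bonds end at C9, the carbonyl carbon of the acetyl group, so the acetyl group passes from one oxygen to the other. Its methyl group and its own carbonyl oxygen stay on C9 throughout.

What links the two oxygens? In the reactant O3 is bonded to C5, C5 is double-bonded to C6, C6 is bonded to C1, and C1 carries O7 as a ketone oxygen. The chain O3, C5, C6, C1, O7 has five atoms. On the C6-C5 double bond, as drawn, C1 and O3 stand on the same side.

What happens along that chain when C9 changes oxygen? O7 carries C9 in the product, and O7-C1 drops to a single bond. O3 has lost C9, and C5-O3 rises to a double bond. The carbon-carbon double bond shifts as well: C6-C5 drops to a single bond and C1-C6 rises to a double bond.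

What stays in place? The chlorine stays on C6, the methyl group on C5 and the ethyl group on C1. The product is thus again a chlorinated ketone with an ester oxygen on a double bond, with the two ends exchanged: the ketone stands at C5, beside the methyl group, and the ester oxygen at C1, beside the ethyl group. On the C1-C6 double bond of the product, O7 and C5 stand on the same side.

How high is the saddle point between these two structures?

No structure was relaxed in a solvent: each number there rests on single points at the gas-phase geometries and is set against the gas phase; energies are electronic, at B3LYP-D3(BJ)/def2-SVP, the barrier counted from the minimum at the reactant end of the path; 0.5 kcal/mol or less counts as about the same.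

The calculation assigns the passage of C9 from O3 to O7 a barrier of 11.7 kcal/mol in the gas phase.

For acetonitrile, the conductor-like model raises the barrier by 0.3 kcal/mol; SMD lowers it by 0.3 kcal/mol: both count as about the same as in the gas phase.

For toluene, the conductor-like model raises the barrier by 0.2 kcal/mol; SMD lowers it by 0.3 kcal/mol: both count as about the same as in the gas phase.

In the conductor-like model the barrier comes out about the same in acetonitrile and in toluene: 0.1 kcal/mol apart.

The charges are IAO charges.

The labelled atoms are, as drawn, C1, C5, C6, C9, O3 and O7: O7-C9 forms, O3-C9 breaks, C1-C6 and C5-O3 each rise to a double bond, and O7-C1 and C6-C5 each drop to a single bond.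

Signs aside, the labelled atoms bear 0.15 e more charge at the transition state than at the reactant end of the path.

Of every 100 steps computed alike whose labelled atoms bear over 0.10 e more charge, signs aside, at the transition state, acetonitrile in the conductor-like model lowers the barrier in 64, leaves it about the same in 21 and raises it in 15: this step is one of the 21 with about the same barrier; in SMD acetonitrile leaves this step's barrier about the same.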